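The path begins at its reactant end, before any bond has started to change, with two molecules beside each other: the amine borane `COC[NH2+:3][BH3-:1]` and the ketone `C[C:8](C(F)(F)F)=[O:5]`. Drawn whole, the reaction is `COC[NH2+:3][BH3-:1].C[C:8](C(F)(F)F)=[O:5]>>COC[NH:3][BH2:1].C[C@@H:8](C(F)(F)F)[OH:5]`. As drawn, from left to right, this step is a transfer of two hydrogens from an amine borane to a carbonyl group. In the amine borane, N3 carries a formal positive charge and B1 a formal negative charge, and a single bond joins these two atoms. N3 bears two hydrogens, one of them H3, and a methoxymethyl group: a methylene carbon stands on N3, an ether oxygen on that carbon, and a methyl group on that oxygen. B1 bears three hydrogens, one of them H1, and its only other neighbour is N3. In the ketone, C8 is the carbonyl carbon, joined by a double bond to O5. C8 also bears a methyl group and a trifluoromethyl group, so three fluorines stand on a carbon directly attached to the reacting carbon. O5 has C8 as its only neighbour. Between the two ends of the path, two bonds form and two break. H1 leaves boron, so B1-H1 breaks, and the same hydrogen arrives at the carbonyl carbon, where H1-C8 forms. H3 leaves nitrogen, so H3-N3 breaks, and the same hydrogen arrives at the carbonyl oxygen, where H3-O5 forms. C8-O5 drops to a single bond. The boron-bound hydrogen thus ends on carbon and the nitrogen-bound hydrogen ends on oxygen. One product is `COC[NH:3][BH2:1]`, drawn with no formal charges: N3 now bears one hydrogen and the methoxymethyl group, and B1 bears two hydrogens. The other product is the alcohol `C[C@@H:8](C(F)(F)F)[OH:5]`, in which C8 carries four different groups, the former H1, the hydroxyl oxygen O5, the methyl group and the trifluoromethyl group, and is drawn with one configuration. The methoxymethyl, methyl and trifluoromethyl groups appear unchanged on the product side, and all these changes of bonds belong to the same step. How far a bond has come means the share that it has made of its change in Wiberg bond order between the path's two ends; energies are electronic, at B3LYP-D3(BJ)/def2-SVP, in the gas phase, counted from the complex of the two partners. The step has a barrier of 6.1 kcal/mol and a reaction energy of -22.0 kcal/mol. At the saddle point H3-O5 measures 1.45 Å (bond order 0.23), H1-C8 measures 1.40 Å (bond order 0.40), H3-N3 measures 1.10 Å (bond order 0.66) and B1-H1 measures 1.36 Å (bond order 0.52). On the mean the four forming and breaking bonds have come 35% of their way at the saddle point; the 166 steps of its class computed alike show a median of 38%, eight of ten between 34% and 40%: this step lies at the lower edge of that span, within a point of its end. Halved at the median of their reaction energies, -16.4 kcal/mol, these steps show a median of 36% at the saddle points of the more downhill half and of 39% in the other half: in this class the bonds have come less far at the saddle points of the more downhill steps; this step is of the more downhill half. Three classes computed alike, in the order of their median reaction energies, each with that median and with the median of how far the bonds have come at its saddle points: a gas-phase insertion of a singlet carbene into the O-H bond of a single alcohol molecule, 81 steps: -64.2 kcal/mol, 48%; this step's class, 166 steps: -16.4 kcal/mol, 38%; a loss of carbon monoxide from a pyrrole-2,3-dione to an imidoylketene, 193 steps: +37.8 kcal/mol, 74%. Within 4 points of the median of this step's class: there lie eight of ten or more of its steps, and so much a next step of the class has to allow for; less far the more downhill that next step is. At the more reliable ωB97M-V/def2-TZVP the median reaction energy for the loss of carbon monoxide from a pyrrole-2,3-dione to an imidoylketene would be about +29 kcal/mol in place of +37.8 kcal/mol.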